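`O=[C:7]=[CH:3]Cl.C1COC(C[CH:8]=[O:4])O1>>O=[C:7]1[C@@H:3](Cl)[C@H:8](CC2OCCO2)[O:4]1`

`O=[C:7]=[CH:3]F.C1COC(C[CH:8]=[O:4])O1>>O=[C:7]1[C@H:3](F)[C@@H:8](CC2OCCO2)[O:4]1`

One class holds both reactions shown: taken from left to right as drawn, either one is a [2+2] cycloaddition of a ketene with a carbonyl compound to a beta-lactone.

One atom is all that separates the two: chlorine on C3 in the chloro member, fluorine on C3 in the fluoro member. Left-hand side, both members: a ketene plus one and the same aldehyde. So chloroketene in the chloro member, fluoroketene in the fluoro member. In the ketene, C3 is double-bonded to C7, and C7 carries the carbonyl oxygen. In the aldehyde, C8 is double-bonded to O4, and a methylene links C8 to a dioxolane ring. Right-hand side: one molecule, the beta-lactone, whose new ring has four atoms. Bond bookkeeping, once for both members: C3-C8 forms and C7-O4 forms, and the ring runs C3, C7, O4, C8. Gone are the double bonds C3-C7 and C8-O4: each drops to a single bond. C3 and C8 are stereocentres on the right-hand side as drawn. Now the halogen's place: on C3 on both sides, so directly on an atom whose bonds change. On the left, C3 is the ketene's end carbon, bonded to C7. On the right, C3 is a ring carbon bonded to C7 and C8, and O4 has no bond to it.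

Lower means further towards the negative; at 1.0 kcal/mol or less apart, two reaction energies are too close to call; one definition serves both members: right-hand side less left-hand side, taken between the separate, relaxed molecules of the two sides; at neither level is a structure relaxed again: reactants and products stand as optimised at B3LYP-D3(BJ)/def2-SVP; the four reaction energies are electronic energies, computed for the gas phase.

The reaction energies at M06-2X/def2-TZVP are -39.5 kcal/mol (the chloro member) and -46.4 kcal/mol (the fluoro member); the two differ by 6.9 kcal/mol, with the fluoro member the lower.

Taken at ωB97M-V/def2-TZVP, the reaction energy is -41.1 kcal/mol in the chloro member's case and -47.7 kcal/mol in the fluoro member's, so that the fluoro member lies 6.6 kcal/mol lower.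

Subtracting the chloro member's reaction energy from the fluoro member's gives the energy of a formal exchange: the fluoro member's reaction forwards, the chloro member's backwards.

From M06-2X/def2-TZVP to ωB97M-V/def2-TZVP, -1.6 kcal/mol is the shift of the chloro member's reaction energy and -1.3 kcal/mol that of the fluoro member's; the difference reads -6.9 kcal/mol at M06-2X/def2-TZVP and -6.6 kcal/mol at ωB97M-V/def2-TZVP and so changes by 0.3 kcal/mol.

For 461 pairs from 357 reactions of the class, signs aside, the median is 1.6 kcal/mol for a reaction energy's shift and 0.3 kcal/mol for a difference's change, and 0.5 kcal/mol bounds the change in eight pairs out of ten; a lower member is named at M06-2X/def2-TZVP in 388 pairs; at ωB97M-V/def2-TZVP that member stays lower in 384, gives way in none, and the call is too close in 4; that count includes this pair.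

If the pair is a new one of this class, estimate the difference at ωB97M-V/def2-TZVP by the one at M06-2X/def2-TZVP; eight times out of ten the two lie within 0.5 kcal/mol; the lower member stays the lower in 384 of 388 pairs that can be ranked; one reaction energy alone shifts by 1.6 kcal/mol in the median, at least double the 0.3 kcal/mol of a difference; what is measured is the change of level, not the error of either level.

This pair's own difference changes by 0.3 kcal/mol between the two settings, within the rule's 0.5 kcal/mol; the ranking is the same both times: the fluoro member lies lower at M06-2X/def2-TZVP and at ωB97M-V/def2-TZVP.

How often such an estimate holds was counted on some computed cases of the class; for further cases it may hold less often.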